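`CC(=O)[CH:6]=[N+:3]=[N-:4].CCC/[CH:5]=[CH:8]/C`

The diazo carbon C6 carries an acetyl group and one hydrogen and is bonded to N3, which is bonded to the terminal N4. Across the double bond of the alkene, C5 carries a propyl group and C8 a methyl group, each beside one hydrogen. The step as drawn is `CC(=O)[CH:6]=[N+:3]=[N-:4].CCC/[CH:5]=[CH:8]/C>>CCC[C@@H:5]1[C@H:6](C(C)=O)[N:3]=[N:4][C@H:8]1C`. As drawn, from left to right, this step is a 1,3-dipolar cycloaddition of a diazo compound to an alkene. C6-C5 and N4-C8 form, while C5-C8 and C6-N3 each drop to a single bond, so a ring of five atoms closes.

How high should the climb be? The forecaster reasoned that conjugation with the acetyl group would leave the dipole steadier and less nucleophilic than a bare diazoalkane. It expected a barrier above that of the simplest parent system. The forecaster reasoned that the alkene would bring no activation and that its two alkyl groups would hinder both forming bonds.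

How much energy should the step release? The forecaster reasoned that trading two pi bonds for two sigma bonds would pay strongly. It thought that losing the conjugation of ketone and diazo group would return part of that gain, and that the new ring would cost some as well.

What does the calculation say of the climb? Unless the sentence names something else, read every energy as electronic energy at ωB97M-V/def2-TZVP on geometries from B3LYP-D3(BJ)/def2-SVP in the gas phase and every barrier as measured from the separated molecules. The calculation gives a 20.5 kcal/mol barrier at ωB97M-V/def2-TZVP//B3LYP-D3(BJ)/def2-SVP in the gas phase, in electronic energy, above the separated molecules. The blind forecast of 21.0 kcal/mol for the barrier in electronic energy above the separated molecules at ωB97M-V/def2-TZVP//B3LYP-D3(BJ)/def2-SVP in the gas phase came out 0.5 kcal/mol too high, which counts as a hit.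

Does that figure stay put when the kind of energy changes? Counting the vibrational ground state, the calculation arrives at a 21.9 kcal/mol barrier at ωB97M-V/def2-TZVP//B3LYP-D3(BJ)/def2-SVP in the gas phase, in electronic energy with zero-point energy, above the separated molecules. The enthalpy of activation is the difference in enthalpy between the transition state and the reactants: electronic energy plus zero-point energy, thermal energy and the pressure-volume term. For this quantity there stands a 21.3 kcal/mol barrier at ωB97M-V/def2-TZVP//B3LYP-D3(BJ)/def2-SVP in the gas phase, in enthalpy, above the separated molecules. Free energy comes next, with a 34.8 kcal/mol barrier at ωB97M-V/def2-TZVP//B3LYP-D3(BJ)/def2-SVP in the gas phase, in free energy (harmonic, 1 atm), above the separated molecules. The other standard state gives a 32.9 kcal/mol barrier at ωB97M-V/def2-TZVP//B3LYP-D3(BJ)/def2-SVP in the gas phase, in free energy (harmonic, 1 M), above the separated molecules. The other treatment of the low modes gives a 35.5 kcal/mol barrier at ωB97M-V/def2-TZVP//B3LYP-D3(BJ)/def2-SVP in the gas phase, in free energy (low modes after Grimme, 1 atm), above the separated molecules. Its counterpart for the other standard state is a 33.6 kcal/mol barrier at ωB97M-V/def2-TZVP//B3LYP-D3(BJ)/def2-SVP in the gas phase, in free energy (low modes after Grimme, 1 M), above the separated molecules.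

And with other functionals on the same geometries? With the saddle point and the minima on both sides kept as optimised at B3LYP-D3(BJ)/def2-SVP, the barrier in electronic energy above the separated molecules in the gas phase comes to 16.4 kcal/mol at B3LYP-D3(BJ)/def2-SVP, 19.6 kcal/mol at M06-2X/6-311+G(d,p), 18.4 kcal/mol at M06-2X/6-31G(d), 18.3 kcal/mol at PBE0-D3(BJ)/def2-TZVP and 20.5 kcal/mol at ωB97M-V/def2-TZVP. Taking the levels in turn, set against B3LYP-D3(BJ)/def2-SVP, M06-2X/6-31G(d)//B3LYP-D3(BJ)/def2-SVP raises the barrier, counted from the separated molecules, by 2.0 kcal/mol; both barriers are in electronic energy in the gas phase. Next, set against B3LYP-D3(BJ)/def2-SVP, M06-2X/6-311+G(d,p)//B3LYP-D3(BJ)/def2-SVP raises the barrier, counted from the separated molecules, by 3.2 kcal/mol; both barriers are in electronic energy in the gas phase. Then, set against B3LYP-D3(BJ)/def2-SVP, PBE0-D3(BJ)/def2-TZVP//B3LYP-D3(BJ)/def2-SVP raises the barrier, counted from the separated molecules, by 1.9 kcal/mol; both barriers are in electronic energy in the gas phase.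

What does a continuum medium do? The barrier, counted from the separated molecules, rises by 1.4 kcal/mol on the way from the gas phase into a conductor-like polarizable continuum model of acetonitrile, at B3LYP-D3(BJ)/def2-SVP, in electronic energy. With the second model of that solvent, the barrier, counted from the separated molecules, rises by 1.1 kcal/mol on the way from the gas phase into the SMD (solvation model based on density) continuum model of acetonitrile, at B3LYP-D3(BJ)/def2-SVP, in electronic energy. For the other solvent, the barrier, counted from the separated molecules, moves by 0.8 kcal/mol on the way from the gas phase into a conductor-like polarizable continuum model of toluene, at B3LYP-D3(BJ)/def2-SVP, in electronic energy: the two values count as about the same. Its second model completes the set: the barrier, counted from the separated molecules, moves by 0.9 kcal/mol on the way from the gas phase into the SMD (solvation model based on density) continuum model of toluene, at B3LYP-D3(BJ)/def2-SVP, in electronic energy: the two values count as about the same.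

Where does the step lead? The step yields a -31.5 kcal/mol reaction energy at ωB97M-V/def2-TZVP//B3LYP-D3(BJ)/def2-SVP in the gas phase, in electronic energy, between the separate, relaxed molecules of the two sides. The blind forecast of -31.0 kcal/mol for the reaction energy in electronic energy between the separate, relaxed molecules of the two sides at ωB97M-V/def2-TZVP//B3LYP-D3(BJ)/def2-SVP in the gas phase came out 0.5 kcal/mol too high, which counts as a hit. The path ends on a -26.5 kcal/mol reaction energy at ωB97M-V/def2-TZVP//B3LYP-D3(BJ)/def2-SVP in the gas phase, in electronic energy, between the minima at the two ends of the path. The geometry's own level shows a -18.2 kcal/mol reaction energy at B3LYP-D3(BJ)/def2-SVP in the gas phase, in electronic energy, between the minima at the two ends of the path.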